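How high is the barrier to the motion in this molecule, whose start and end are drawn alike? The drawing gives the answer its setting: `c12c(C#CC3CCCC3)nn(c2ncnc1N)[C@@H]1CC[CH2:7][N:2]([C:5]([CH:4]=[CH2:1])=[O:6])[CH2:3]1`. The step is a rotation about the bond from carbon to nitrogen of a tertiary amide. The moving bond C5-N2 joins carbonyl carbon C5 to N2, the nitrogen of a piperidine ring. C5 also holds O6 and the vinyl group C4-C1. On the ring, N2 has two neighbours. C3 leads to the ring carbon that bears the heterocycle, an aminopyrazolopyrimidine with a cyclopentylethynyl arm. C7 leads to the plain methylene side of the ring. Both geometries and energies were obtained with the neural network potential OrbMol v2.

The drawing leaves several things open. Which ring neighbour of N2 faces O6 at each end of the motion, and where do the two neighbours go at the top? How much longer does C5-N2 become there, and does N2 stay flat? Do the carbonyl and the vinyl group take part?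

Before the turn C7 stands on the side of O6, and after the turn C3 does. The torsion O6-C5-N2-C7 moves from about -5° before the turn to 63° at the transition state and to about 155° after the turn. The torsion angle O6-C5-N2-C3 goes from about -155° before the turn to -65° at the saddle point and to about 5° after the turn. At the transition state both groups on N2 lean toward O6, one on each face of the carbonyl plane. At the saddle point C5-N2 stands at 1.44 Å; it is 1.37 Å before the turn and 1.37 Å after the turn. The total of the bond angles around N2 moves from 355° through about 340° at the saddle to 354°. Around the carbonyl carbon, the bonds read as follows. C5-O6 goes from 1.22 Å through 1.21 Å at the transition state to 1.22 Å. C5-C4 is 1.50 Å before the turn, 1.49 Å at the saddle point and 1.50 Å after the turn. C4-C5 turns as well on the way. At the saddle point the departure from flat about C4-C5 comes to about 0°; it is about 20° before the turn and about 20° after the turn. The potential was built to copy ωB97M-V in def2-TZVPD.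

The energies of the three points remain to be read. Gas-phase electronic energy is meant, counted from the first minimum, if nothing else is said. The path passes through a saddle point 15.7 kcal/mol above the start in electronic energy and carries a free energy barrier of 16.0 kcal/mol at 298 K (low modes treated after Grimme). The barrier is that of one starting conformer. The stereocentre on the piperidine ring stays as drawn along the whole path. Just one of the two ways over the top was calculated. Start and end hold the same bonds and the same heterocyclic arm. The end minus the start comes to 0.2 kcal/mol in electronic energy, and the two count as level. The free energy of the step at 298 K comes to 0.6 kcal/mol.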